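`[H]/N=[C:8](/C)[C:1](=O)[NH:6]O`

Which bonds have to be made and broken among C8, C1, N6 and H6? The reaction as drawn is `[H]/N=[C:8](/C)[C:1](=O)[NH:6]O>>[H]/N=[CH:8]/C.O=[C:1]=[N:6]O`. In this step a carbon-hydrogen bond forms, a carbon-carbon bond breaks, a hydrogen-nitrogen bond breaks and a carbon-nitrogen single bond becomes a double bond; the steps of its class, steps that start from one molecule, taken from two public data sets and computed anew, all share this pattern of bonds between the same elements. Membership goes by the changing bonds and by which of them share an atom, not by what else the molecule bears; the largest member has 9 non-hydrogen atoms.

What is the starting molecule? It is one open chain with C8 and C1 at its centre, joined by a single bond. C8 is an imine carbon: it carries a methyl group and a double bond to a nitrogen that bears one hydrogen. C1 is a carbonyl carbon, double-bonded to its oxygen and single-bonded to N6. The amide nitrogen N6 carries a hydroxyl group and H6.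

Where does H6 go? It sits on N6, and C8 lies two bonds from N6, through C1. The N6-H6 bond breaks and the new bond C8-H6 forms. C1-C8 breaks in the same step, and N6-C1 rises to a double bond.

Which atoms take part at the saddle point? The reacting atoms H6, N6, C1 and C8 form a ring of four atoms there.

What comes out? Two molecules stand on the product side. C8 now bears the former H6, in the imine `[H]/N=C/C`. C1 now has two double bonds, one to oxygen and one to N6, in the cumulated chain `O=[C:1]=[N:6]O`, whose N6 end bears the hydroxyl group.

Both barriers count from the minimum at the reactant end of the path, at B3LYP-D3(BJ)/def2-SVP, with geometries and harmonic frequencies of that level, as an ideal gas at 298.15 K and 1 atm; in this class one molecule passes through the saddle point. Three terms lead from the electronic barrier to the free energy of activation: zero-point energy, thermal enthalpy, and minus the temperature times the entropy, each as a change. -5.6 kcal/mol: that is the correction of this step, whose barrier is 76.2 kcal/mol in electronic energy and 70.6 kcal/mol in free energy. By itself the entropy term is -0.6 kcal/mol: on one molecule's way to the saddle point, translation and nearly all rotation stay as they were. -5.2 kcal/mol is the median correction over 163 of the class's steps, and -7.4 kcal/mol to -3.5 kcal/mol holds four in five of them; the step told here lies inside that range. With 5.2 kcal/mol taken off, the electronic barrier met the barrier in free energy within 2.2 kcal/mol in at least four of five counted steps; the same serves for a further step of the class. Checked on this step itself: 71.0 kcal/mol from the rule, 70.6 kcal/mol from the calculation, a distance of 0.4 kcal/mol, inside the margin.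

How often such an estimate holds was counted on some computed cases of the class; for further cases it may hold less often.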